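The forecaster thought at once of a ring contraction. The reactant `C[c:5]1[cH:2][c:4](=[O:8])[n:7](C)o1` is a five-membered ring in which N7 carries a methyl group and is bonded to the ring oxygen and to the carbonyl carbon C4. C4 is joined to C2, and C2 to C5, which bears the other methyl group and the ring oxygen. In the product `C[N:7]1O[C:5]1(C)[CH:2]=[C:4]=[O:8]` N7, C5 and the ring oxygen make up a three-membered ring, and C2, C4 and O8 hang from C5 as a ketene arm. As drawn, N7-C4 breaks and N7-C5 forms. In the same step C5-C2 drops to a single bond and C4-C2 rises to a double bond.

The forecaster reasoned that the bond to be broken is amide-like and supported by conjugation with the carbonyl group and by delocalization in the ring, so that it should be strong. The forecaster argued that the bond to be made closes a small ring with two heteroatoms side by side, which it thought to be electronically unfavourable. The forecaster judged that the methyl group on N7 would offer no help and that the one on C5 would give only slight support to positive character developing there. From all this a costly climb was expected, of the size that the forecaster thought usual for cleaving a conjugated amide bond against ring delocalization. The forecaster concluded that the transition state should look like the product. It reasoned that N7-C4 would be stretched beyond a normal single bond, that N7-C5 would be approaching its final length, and that the ketene would be largely in place.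

The geometry comes before the energy. In the optimised reactant the bond to the carbonyl carbon shows an N7-C4 distance of 1.41 Å at the reactant end of the path. At the saddle point the same pair of atoms stands at an N7-C4 distance of 2.62 Å at the transition state. On this separation, the forecast of 2.05 Å for N7-C4 was 0.57 Å too short. The other contact of the migrating nitrogen has an N7-C5 distance of 1.94 Å, to be set beside an N7-C5 distance of 1.44 Å at the product end of the path. The blind forecast of 1.85 Å for N7-C5 at the transition state was 0.09 Å too short, which counts as a hit.

How far has each bond come electronically? For this question, bond orders are Wiberg bond orders in the IAO basis and charges are IAO charges, at B3LYP-D3(BJ)/def2-SVP. The computed saddle point carries an N7-C4 bond order of 0.08 at the transition state and an N7-C5 bond order of 0.52. In terms of progress, N7-C4 has made 95% of its change in bond order, whereas N7-C5 has made 52% of its change in bond order. The ketene arm can be read from a C4-C2 bond order of 1.60 and a C4-O8 bond order of 2.07, with a C5-C2 bond order of 1.09 for its link to the ring carbon. The nitrogen goes from a charge of -0.02 e on N7 at the reactant end of the path to a charge of -0.27 e on N7 at the transition state. For C5 the corresponding pair is a charge of 0.24 e on C5 at the reactant end of the path and a charge of 0.36 e on C5 at the transition state. As to the course of events, the path runs in one stage, and along the path N7-C4 changes before N7-C5. Over both bonds, the two forming and breaking bonds have made 73% of their change in bond order on average at the transition state. Regarding the place of the saddle point on the path, the blind forecast that the transition state would be late holds: the saddle point is late.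

The energies remain. By convention, barriers are counted from the minimum at the reactant end of the path; unless something else is named they are given in electronic energy, in the gas phase, at ωB97M-V/def2-TZVP//B3LYP-D3(BJ)/def2-SVP. Between reactant and product the calculation finds a reaction energy in electronic energy between the minima at the two ends of the path at ωB97M-V/def2-TZVP//B3LYP-D3(BJ)/def2-SVP in the gas phase that comes to 43.7 kcal/mol. The climb to the saddle point comes out as an 87.8 kcal/mol barrier in electronic energy above the minimum at the reactant end of the path at ωB97M-V/def2-TZVP//B3LYP-D3(BJ)/def2-SVP in the gas phase. The blind forecast of 58.0 kcal/mol for the barrier in electronic energy above the minimum at the reactant end of the path at ωB97M-V/def2-TZVP//B3LYP-D3(BJ)/def2-SVP in the gas phase was 29.8 kcal/mol too low.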